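Start with me at the reactant end of the path, with every bond still as drawn. Here is the whole step: `CC(C)[C:8]1=[C:3](C)[CH2:5][S@@:4](=O)[O:1][CH2:2]1>>CC(C)[C:8]([C:3](C)=[CH2:5])=[CH2:2].O=[S:4]=[O:1]`. On the left you have a six-membered ring, so walk round it with me. C8 carries the isopropyl group and is double-bonded to C3, which carries a methyl group. C3 is joined to the methylene carbon C5, C5 to the sulfur S4, S4 to the ring oxygen O1, O1 to the methylene carbon C2, and C2 is bonded back to C8. S4 also holds a second oxygen outside the ring. On the right you find two separate molecules, `C=C(C)C(=C)C(C)C` and `O=S=O`. The step drawn here, read from left to right, is a retro-hetero-Diels-Alder loss of sulfur dioxide from a sultine to a diene.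

Now compare the two sides of the arrow, bond by bond. Two bonds break, C5-S4 and C2-O1. Both are ring bonds, so the ring is gone on the right. C5-C3 rises to a double bond and C8-C2 rises to a double bond. C3-C8 drops to a single bond. O1-S4 rises to a double bond, and S4 leaves with both of its oxygens. The methyl group stays on C3 and the isopropyl group stays on C8. In the calculation, the reacting atoms form a ring of six atoms at the transition state, and its shape is endo.

Two quantities carry the story from here, energies and bond orders. The setting, unless another is named: electronic energy, B3LYP-D3(BJ)/def2-SVP, the gas phase, with a barrier measured from the minimum at the reactant end of the path. Throughout, the charges are IAO charges and the bond orders are of Wiberg's kind, in the IAO basis. Keep your eye on C5-S4 and C2-O1 as you go along the path. Where do these two stand at our opening stop? The point at 26% of the stretch of the path in which the bonds change has an electronic energy at B3LYP-D3(BJ)/def2-SVP in the gas phase of 14.6 kcal/mol above the minimum at the reactant end of the path, with 2.12 Å for C5-S4 (bond order 0.59), 1.82 Å for C2-O1 (0.59). Where does the transition state lie on the path that takes C5-S4 and C2-O1 apart? The transition state comes at 40% of the stretch of the path in which the bonds change. How high is it? The calculation finds a 16.7 kcal/mol barrier at B3LYP-D3(BJ)/def2-SVP in the gas phase, in electronic energy, above the minimum at the reactant end of the path. Beside it stands a 21.2 kcal/mol barrier at ωB97M-V/def2-TZVP//B3LYP-D3(BJ)/def2-SVP in the gas phase, in electronic energy, above the minimum at the reactant end of the path. How far have C5-S4 and C2-O1 come at that point? Early or late is judged here by the bond orders: on average the two breaking bonds have come 55% of their way at the transition state (early under 40%, late over 60%), which makes it central; the place on the way, in per cent of the stretch, is a second measure. The path has a single stage.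

Now step past the transition state and look at C5-S4 and C2-O1 again. The point at 51% of the stretch of the path in which the bonds change has an electronic energy at B3LYP-D3(BJ)/def2-SVP in the gas phase of 15.9 kcal/mol above the minimum at the reactant end of the path, with 2.30 Å for C5-S4 (bond order 0.35), 2.14 Å for C2-O1 (0.24). The point at 51% of that stretch is not the path's end: its energy stands 9.0 kcal/mol above the minimum at the product end of the path. The calculation gives a 6.9 kcal/mol reaction energy at B3LYP-D3(BJ)/def2-SVP in the gas phase, in electronic energy, between the minima at the two ends of the path.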